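`[Au+:3]<-1(<-[C:2]2N(c3c(C)cc(C)cc3C)CCN2c2c(cc(C)cc2C)C)<-[C:5](c2cc(C(=O)c3cccnc3N)ccc2[NH2:4])#[C:1]1C`

Both sides of this step keep the ketone that links the aminopyridine ring to the aryl ring, and both keep the methyl group on C1. Here is the step, from the gold alkyne complex to the gold-bearing five-membered ring: `[Au+:3]<-1(<-[C:2]2N(c3c(C)cc(C)cc3C)CCN2c2c(cc(C)cc2C)C)<-[C:5](c2cc(C(=O)c3cccnc3N)ccc2[NH2:4])#[C:1]1C>>[Au:3]([C:5]1c2c([NH2+:4][C:1]=1C)ccc(c2)C(=O)c1c(nccc1)N)<-[C:2]1N(c2c(C)cc(C)cc2C)CCN1c1c(C)cc(cc1C)C`. The step is the attack of an ortho heteroatom on an aryl alkyne bound to gold. At the start Au3 carries a dimesityl imidazolidinylidene carbene, and the alkyne C5-C1 sits on that same gold, with the aryl ring on C5 and the amine N4 on the ring carbon next to the one bearing C5. By the drawing, C1-N4 forms while Au3-C1 breaks. The new ring holds N4, C1, C5 and the two aryl carbons that bear C5 and N4, and N4 ends as an ammonium nitrogen with two hydrogens while gold stays on C5. OrbMol v2 (a neural network potential) produced both geometries and energies. The complex is a cation with one charge, taken without a counterion.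

The forecaster saw the structures, the type of step, the method and a remark on the start, and no number. The forecaster reasoned that the strongly donating saturated carbene left gold a moderate electrophile rather than a fierce one, and that the mesityl wings sat away from the reacting site and added little cost. It pictured the alkyne as already slipped, with gold nearer C5 and further from C1, which left C1 somewhat electron-poor, though the methyl group helped to carry the charge there. It judged N4 a weak nucleophile, its electrons drawn into the ring by the para ketone, and it reasoned that forming the five-membered ring forced a poor approach, with the aryl-alkyne framework bending substantially. The forecaster saw little help from the gas phase, as the charge merely moved from metal to nitrogen, and it judged that together these points suggested a moderate barrier. It reasoned that the product, a vinyl gold species with a strong Au3-C5 bond, held its charge on an ammonium nitrogen in a nonaromatic ring, and that the ketone destabilised that charge slightly. Even so, it judged a carbon-nitrogen sigma bond gained for an alkyne pi bond still downhill, though only modestly. The forecaster reasoned that a moderate barrier with that modest downhill step pointed to a slightly late saddle (a mistaken inference, as by Hammond's postulate a downhill step points to an early one), with gold sliding onto C5 as Au3-C1 stretched.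

Now for the calculation on this same complex. OrbMol v2 aims to copy ωB97M-V/def2-TZVPD, and a small network trained at this level on similar steps corrected its electronic energies. Zero-point energy is left out of the electronic energies. Gas-phase electronic energy is meant, counted from the starting form, if nothing else is said. The step passes through a saddle point 16.4 kcal/mol above the start in electronic energy. A single starting conformer stands behind the barrier. For the barrier in electronic energy the forecast came to 15.0 kcal/mol, 1.4 kcal/mol too low. The end lies 3.1 kcal/mol below the start in electronic energy. On end minus start in electronic energy the forecaster said -7.0 kcal/mol, which is 3.9 kcal/mol too low. The same step carries a free energy barrier of 17.3 kcal/mol at 298 K and one atmosphere (low modes after Grimme). In free energy at 298 K the end lies at 2.3 kcal/mol against the start. Thermal terms come from the potential without the correction.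

Next come the atoms of the new ring. C1-N4 passes from 2.28 Å at the top of the barrier to 1.52 Å in the final form. For C1-N4 in the transition structure the forecast stood at 2.00 Å, 0.28 Å too short. Au3-C1 measures 2.69 Å at the top of the barrier, against 2.24 Å in the starting form and 3.06 Å in the final form. The guess of 2.65 Å for Au3-C1 at the saddle point lay 0.04 Å too short.

The gold and the alkyne carbons tell the rest of the story. Au3-C5 goes from 2.25 Å through 2.08 Å at the top of the barrier to 2.04 Å. Gold starts about equally far from C5 and C1, so the forecaster's picture of an already slipped alkyne proved wrong here. In the starting form C5-C1 is 1.23 Å, at the top of the barrier 1.26 Å, in the final form 1.33 Å. The angle Au3-C5-C1 moves from 74° through 105° at the top of the barrier to 129°. The carbene carbon and C5 both stay on gold to the end of the step. At the top of the barrier the angle C2-Au3-C5 is 177°, in the final form 176°.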